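The forecaster could see the drawn structures, the bonds that change, the level and the medium; it could see no energy, length or bond order of the calculation. The reaction as drawn is `CCO[C:9]1=[CH:4][C:7](=O)[C@H:2]1C#N>>CCO/[C:9]([CH:4]=[C:7]=O)=[CH:2]/C#N`. As drawn, from left to right, this step is an electrocyclic ring opening of a cyclobutenone to a vinylketene. The reactant carries a four-membered ring. Going round it, C9 bears the ethoxy group and is double-bonded to C4, C4 bears one hydrogen, C7 is the carbonyl carbon, and C2 bears the cyano group and closes back to C9. C7-C2 breaks, and the ring opens. C7-C4 rises to a double bond, C9-C2 rises to a double bond, and C4-C9 drops to a single bond.

The forecaster argued that the ethoxy group on C9 should act as a donor and the cyano group on C2 as an acceptor across the new C9-C2 double bond. It reasoned that both groups would develop their conjugation as C7-C2 stretched and C2 flattened. The forecaster thought that opening the four-membered ring would add a thermodynamic push. It concluded that these effects would make this opening easier than the parent one. It inferred a figure for the barrier from these effects. The forecaster judged that the saddle point would come once the breaking bond was stretched and the pi system partly reorganised. It reasoned that the donor-acceptor pattern should favour the product, and it inferred a length for C7-C2 at that point. The forecaster concluded that the transition state would be central, because bonding changes would be partly advanced and the new cumulene not yet formed.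

In the calculation, the path runs in one stage. The optimised structures along the path show C7-C2 measuring 1.61 Å at the reactant end of the path and C7-C2 measuring 2.19 Å at the transition state. For this distance, the forecast of 2.10 Å for C7-C2 was 0.09 Å too short, which counts as a hit. Bond orders are Wiberg bond orders in the IAO basis and charges are IAO charges, at B3LYP-D3(BJ)/def2-SVP. The two carbons of the opening bond start as C7 with a charge of 0.39 e at the reactant end of the path and C2 with a charge of -0.21 e. The saddle point has C7 with a charge of 0.44 e at the transition state and C2 with a charge of -0.33 e. The opening bond there has a bond order of 0.35 for C7-C2, and C7-C2 has covered 62% of the way to its product bond order. The remaining three changing bonds carry a bond order of 1.33 for C7-C4, a bond order of 1.17 for C9-C2 and a bond order of 1.34 for C4-C9. The blind forecast that the transition state would be central does not hold: the saddle point is late.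

Energies come next. Unless something else is named, an energy here is an electronic energy at ωB97M-V/def2-TZVP on geometries from B3LYP-D3(BJ)/def2-SVP in the gas phase, and a barrier is counted from the minimum at the reactant end of the path. The energy balance of the step is a reaction energy in electronic energy between the minima at the two ends of the path at ωB97M-V/def2-TZVP//B3LYP-D3(BJ)/def2-SVP in the gas phase that comes to 1.1 kcal/mol. The climb to the saddle point comes out as a 21.3 kcal/mol barrier in electronic energy above the minimum at the reactant end of the path at ωB97M-V/def2-TZVP//B3LYP-D3(BJ)/def2-SVP in the gas phase. The blind forecast of 25.0 kcal/mol for the barrier in electronic energy above the minimum at the reactant end of the path at ωB97M-V/def2-TZVP//B3LYP-D3(BJ)/def2-SVP in the gas phase was 3.7 kcal/mol too high.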